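`c1cncc([C:1](COC/[CH:8]=[CH:2]/[CH:7]=[CH2:6])=[CH2:9])c1`

I have two bonds to make, C6-C9 and C8-C1, and this is the step as drawn: `c1cncc([C:1](COC/[CH:8]=[CH:2]/[CH:7]=[CH2:6])=[CH2:9])c1>>c1cncc([C@@:1]23COC[C@H:8]2[CH:2]=[CH:7][CH2:6][CH2:9]3)c1`. As drawn, from left to right, this step is an intramolecular Diels-Alder reaction.

Now I go through the remaining bonds on the list, one by one. C9-C1 drops to a single bond. C2-C8 drops to a single bond. C6-C7 drops to a single bond. C7-C2 rises to a double bond. That is the whole list of changes.

Next I read the atoms. C1 carries the pyridine ring, and it holds C9 as a methylene end. C1 is also bonded to a methylene group. That group is bonded to the ether oxygen. The oxygen is bonded to another methylene group, and that group is bonded to C8. C8 is bonded to C2, C2 to C7, and C7 to C6, which is a methylene end as well. So the four carbons C8, C2, C7 and C6 and the two carbons C1 and C9 belong to one molecule. The drawn product has a new six-membered all-carbon ring, fused to a new five-membered ring that holds the oxygen. The pyridine ring stays as it is. C1 ends up with four carbon neighbours.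

I want to track all this along the path, so I fix my terms. What follows is electronic energy at B3LYP-D3(BJ)/def2-SVP in the gas phase wherever nothing else is named, with each barrier counted from the minimum at the reactant end of the path. The bond orders are of Wiberg's kind, in the IAO basis and the charges are IAO charges.

I follow the path from the reactant end. The atoms to watch are C6 and C9, then C8 and C1. 26% into the stretch of the path in which the bonds change, the electronic energy at B3LYP-D3(BJ)/def2-SVP in the gas phase stands at 12.2 kcal/mol above the minimum at the reactant end of the path; C6-C9 is 2.49 Å long (bond order 0.16), C8-C1 is 2.50 Å long (0.10).

How high is the barrier on this path? The calculation finds a 16.1 kcal/mol barrier in electronic energy above the minimum at the reactant end of the path at B3LYP-D3(BJ)/def2-SVP in the gas phase. Alongside it stands a 21.4 kcal/mol barrier in electronic energy above the minimum at the reactant end of the path at ωB97M-V/def2-TZVP//B3LYP-D3(BJ)/def2-SVP in the gas phase.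

Where does the transition state lie? The transition state lies at 46% of the stretch of the path in which the bonds change. And how far have the bond changes come there? Judged by how far the bond changes have come, the transition state is early.

How many stages does the path have? The path runs in one stage. Do C6-C9 and C8-C1 change together or one after the other? C6-C9 reaches half of its change at 51% of the stretch of the path in which the bonds change, and C8-C1 reaches half of its change at 62% of that stretch.

I turn back to the lengths of C6-C9 and C8-C1 at a new point. 75% into the stretch of the path in which the bonds change, the electronic energy at B3LYP-D3(BJ)/def2-SVP in the gas phase stands at 1.7 kcal/mol above the minimum at the reactant end of the path; C6-C9 is 1.80 Å long (bond order 0.86), C8-C1 is 2.05 Å long (0.61). The point at 75% of that stretch is not the path's end: its energy stands 29.5 kcal/mol above the minimum at the product end of the path. The calculation gives a reaction energy of -27.8 kcal/mol in electronic energy between the minima at the two ends of the path at B3LYP-D3(BJ)/def2-SVP in the gas phase.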